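Question: how far along its path does the saddle point of this step lie, and where does that place the step among others of its class?

The answer starts at the reactant end of the path, with every bond still as drawn in the reactant. The step as drawn is `CC[C@:8]1(C(F)(F)F)[CH2:5][C:3](=O)[O:4]1>>CC[C:8](C(F)(F)F)=[CH2:5].O=[C:3]=[O:4]`. As drawn, from left to right, this step is a loss of carbon dioxide from a beta-lactone ([2+2] cycloreversion to an alkene).

The reactant, `CC[C@:8]1(C(F)(F)F)[CH2:5][C:3](=O)[O:4]1`, is a single molecule built on a four-membered ring. Going round the ring, C8 is bonded to C5, C5 to C3, C3 to O4, and O4 back to C8. C3 is the carbonyl carbon of the ring: it carries an oxygen outside the ring by a double bond, and it is joined to the ring oxygen O4 by a single bond, so the ring contains an ester linkage. C5 is a methylene carbon between C8 and C3, and its two hydrogens are its only substituents. C8 is the stereocentre of the molecule. Its four neighbours are O4, C5, an ethyl group and a trifluoromethyl group, and both of these groups sit on this one ring carbon.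

Two molecules stand on the product side. The alkene `CC[C:8](C(F)(F)F)=[CH2:5]` has C8 and C5 joined by a double bond. C5 is now a methylene end, and C8 carries the ethyl group and the trifluoromethyl group as it did in the ring, with three neighbours in place of four, so it is a stereocentre no longer. Carbon dioxide, `O=[C:3]=[O:4]`, consists of C3, O4 and the carbonyl oxygen that C3 already carried.

All four bonds of the ring take part in the step. C5-C3 breaks. C8-O4 breaks. These two share no atom: they are opposite edges of the ring. The other two edges stay in place as connections, and each of them changes its order. C5-C8 rises to a double bond. O4-C3 rises to a double bond. No bond forms between atoms that were unconnected in the reactant. The ethyl group, the trifluoromethyl group and the carbonyl oxygen stay attached to the atoms that carry them in the reactant.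

At B3LYP-D3(BJ)/def2-SVP in the gas phase: electronic energies, counted from the minimum at the reactant end of the path; a bond's progress is the share made of its change in Wiberg bond order between the path's two ends. 39.3 kcal/mol is the barrier, -13.8 kcal/mol the reaction energy. The saddle point has C5-C3 at 1.80 Å (bond order 0.53) and C8-O4 at 2.13 Å (bond order 0.20). On the mean the two breaking bonds have come 61% of their way at the saddle point; the 142 steps of its class computed alike show a median of 59%, eight of ten between 57% and 60%: this step lies at the upper edge of that span. Halved at the median of their reaction energies, -14.7 kcal/mol, these steps show a median of 59% at the saddle points of the more downhill half and of 59% in the other half: in this class the two halves do not part clearly; this step is of the less downhill half. Three classes computed alike, in the order of their median reaction energies, each with that median and with the median of how far the bonds have come at its saddle points: a 1,3-dipolar cycloaddition of a nitrile sulfide to an alkene, 410 steps: -33.6 kcal/mol, 27%; this step's class, 142 steps: -14.7 kcal/mol, 59%; a cheletropic loss of sulfur dioxide from a 3-sulfolene to a diene, 408 steps: +1.1 kcal/mol, 54%. Of every 100 steps of this step's class 0 have the bond in C5-C3's place further along at the saddle point, 98 the one in C8-O4's place, and in 2 the two are level or no call can be made; in this step C8-O4 is the further along. At the more reliable ωB97M-V/def2-TZVP the median reaction energy for the 1,3-dipolar cycloaddition of a nitrile sulfide to an alkene would be about -44 kcal/mol in place of -33.6 kcal/mol. At ωB97M-V/def2-TZVP the median reaction energy for the cheletropic loss of sulfur dioxide from a 3-sulfolene to a diene would be about +14 kcal/mol in place of +1.1 kcal/mol.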